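`Br/[CH:9]=[CH:2]/[CH:5]=[CH2:7].c1cc(C[CH:4]=[O:3])ccn1`

Bromine sits on C9, one end of the carbon chain C9, C2, C5, C7, and the other end, C7, is a methylene end. C4 carries the oxygen O3 and a methylene that leads to a pyridine ring. The step as drawn is `Br/[CH:9]=[CH:2]/[CH:5]=[CH2:7].c1cc(C[CH:4]=[O:3])ccn1>>Br[C@@H:9]1[CH:2]=[CH:5][CH2:7][O:3][C@H:4]1Cc1ccncc1`.

As drawn, from left to right, this step is a hetero-Diels-Alder reaction of a diene with a heterodienophile.

What has to change? C9-C4 and C7-O3 are the two new bonds. C2-C5 rises to a double bond. C9-C2 drops to a single bond, C5-C7 drops to a single bond and C4-O3 drops to a single bond. The reacting atoms form a ring of six atoms at the transition state, on the exo path.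

What would one expect from these structures? The forecaster reasoned that the aldehyde was a plain aliphatic one, with nothing conjugated to its carbonyl to lower the acceptor orbital. It reasoned that the electronic match with the diene would be poor. The bromine on C9 should weaken the diene's donor ability slightly and add some cost to the new bond at that carbon. The forecaster reasoned that two pi bonds becoming two sigma bonds would make the step exothermic. It argued that losing the strong carbonyl pi bond would leave the step less downhill than the all-carbon version.

How high is the saddle point? Unless the sentence names something else, read every energy as electronic energy at ωB97M-V/def2-TZVP on geometries from B3LYP-D3(BJ)/def2-SVP in the gas phase and every barrier as measured from the separated molecules. On that convention the step has a barrier of 23.3 kcal/mol above the separated molecules, in electronic energy at ωB97M-V/def2-TZVP//B3LYP-D3(BJ)/def2-SVP in the gas phase. On the climb to the saddle point, the blind forecast of 27.0 kcal/mol for the barrier in electronic energy above the separated molecules at ωB97M-V/def2-TZVP//B3LYP-D3(BJ)/def2-SVP in the gas phase came out 3.7 kcal/mol too high.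

What does the kind of energy do to that number? The next kind along brings a barrier of 25.7 kcal/mol above the separated molecules, in electronic energy with zero-point energy at ωB97M-V/def2-TZVP//B3LYP-D3(BJ)/def2-SVP in the gas phase. Then comes a barrier of 24.6 kcal/mol above the separated molecules, in enthalpy at ωB97M-V/def2-TZVP//B3LYP-D3(BJ)/def2-SVP in the gas phase. The step next shows a barrier of 39.9 kcal/mol above the separated molecules, in free energy (harmonic, 1 atm) at ωB97M-V/def2-TZVP//B3LYP-D3(BJ)/def2-SVP in the gas phase.

The treatment of low modes after Grimme places each vibration's entropy between that of a harmonic oscillator and that of a free rotor, closer to the rotor the softer the vibration, while zero-point energy and enthalpy stay harmonic. This treatment gives a barrier of 40.6 kcal/mol above the separated molecules, in free energy (low modes after Grimme, 1 atm) at ωB97M-V/def2-TZVP//B3LYP-D3(BJ)/def2-SVP in the gas phase. The standard state comes next, with a barrier of 38.0 kcal/mol above the separated molecules, in free energy (harmonic, 1 M) at ωB97M-V/def2-TZVP//B3LYP-D3(BJ)/def2-SVP in the gas phase. Both changes at once give a barrier of 38.7 kcal/mol above the separated molecules, in free energy (low modes after Grimme, 1 M) at ωB97M-V/def2-TZVP//B3LYP-D3(BJ)/def2-SVP in the gas phase.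

What do other levels make of the same geometries? One set of structures, the saddle point and the minima on both sides as optimised at B3LYP-D3(BJ)/def2-SVP, gives a barrier in electronic energy above the separated molecules in the gas phase of 17.0 kcal/mol at B3LYP-D3(BJ)/def2-SVP, 21.2 kcal/mol at B3LYP-D3(BJ)/def2-TZVP, 19.4 kcal/mol at M06-2X/6-31G(d), 25.0 kcal/mol at ωB97X-D/def2-TZVP and 23.3 kcal/mol at ωB97M-V/def2-TZVP. Taken one at a time, set against B3LYP-D3(BJ)/def2-SVP, B3LYP-D3(BJ)/def2-TZVP//B3LYP-D3(BJ)/def2-SVP raises the barrier, counted from the separated molecules, by 4.2 kcal/mol; both barriers are in electronic energy in the gas phase. Next, set against B3LYP-D3(BJ)/def2-SVP, M06-2X/6-31G(d)//B3LYP-D3(BJ)/def2-SVP raises the barrier, counted from the separated molecules, by 2.4 kcal/mol; both barriers are in electronic energy in the gas phase. Then, set against B3LYP-D3(BJ)/def2-SVP, ωB97X-D/def2-TZVP//B3LYP-D3(BJ)/def2-SVP raises the barrier, counted from the separated molecules, by 8.0 kcal/mol; both barriers are in electronic energy in the gas phase.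

What does a continuum medium do? For acetonitrile, at B3LYP-D3(BJ)/def2-SVP, in electronic energy, a conductor-like polarizable continuum model of acetonitrile in place of the gas phase raises the barrier, counted from the separated molecules, by 3.5 kcal/mol. Then, at B3LYP-D3(BJ)/def2-SVP, in electronic energy, the SMD (solvation model based on density) continuum model of acetonitrile in place of the gas phase raises the barrier, counted from the separated molecules, by 3.5 kcal/mol. For toluene, at B3LYP-D3(BJ)/def2-SVP, in electronic energy, a conductor-like polarizable continuum model of toluene in place of the gas phase raises the barrier, counted from the separated molecules, by 1.8 kcal/mol. Then, at B3LYP-D3(BJ)/def2-SVP, in electronic energy, the SMD (solvation model based on density) continuum model of toluene in place of the gas phase raises the barrier, counted from the separated molecules, by 2.1 kcal/mol.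

Where does the step lead? The path has a reaction energy of -27.8 kcal/mol between the minima at the two ends of the path, in electronic energy at ωB97M-V/def2-TZVP//B3LYP-D3(BJ)/def2-SVP in the gas phase. The step shows a reaction energy of -25.5 kcal/mol between the minima at the two ends of the path, in electronic energy at B3LYP-D3(BJ)/def2-SVP in the gas phase. The step has a reaction energy of -31.7 kcal/mol between the separate, relaxed molecules of the two sides, in electronic energy at ωB97M-V/def2-TZVP//B3LYP-D3(BJ)/def2-SVP in the gas phase. The blind forecast of -16.0 kcal/mol for the reaction energy in electronic energy between the separate, relaxed molecules of the two sides at ωB97M-V/def2-TZVP//B3LYP-D3(BJ)/def2-SVP in the gas phase came out 15.7 kcal/mol too high.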